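`C[N:7]1C[C@@H:8]1C`

Question: for the shift of H8 from C8 to N7 in `C[N:7]1C[C@@H:8]1C`, how high is the barrier, how long are the two changing bonds at the saddle point, and what does the transition state look like?

The forecaster could see the drawn structures, the two bonds that change, the method and the medium. It could see no calculated number. The whole step is `C[N:7]1C[C@@H:8]1C>>C[NH+:7]1C[C-:8]1C`. In the reactant a three-membered ring holds N7, C8 and a methylene carbon. N7 bears a methyl group, and C8 bears a methyl group and H8. The C8-H8 bond breaks and the N7-H8 bond forms. The product `C[C-:8]1C[NH+:7]1C` is drawn with a positive formal charge on N7 and a negative one on C8, which are neighbours in the ring. The reacting atoms N7, C8 and H8 form a ring of three atoms at the transition state.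

The forecaster reasoned that nothing around the molecule would stabilise the separated charges. It thought that neither the methyl group nor the ring methylene on the carbanion carbon could take up electron density. The product was therefore expected to lie very high in energy. The forecaster pictured H8 swinging over the edge between C8 and N7 in a tight triangle, and it expected poor orbital overlap there. It assumed that the collapse of the product back to the reactant would be easy but would cost something. The barrier should then stand somewhat above the energy of the product. The forecaster argued that a step so costly in energy should have a transition state like the product, which it called late. H8 was expected to be largely detached from C8 and close to N7. The forecaster thought that the short edge between C8 and N7 would limit the distance between H8 and C8.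

Bond orders (Wiberg, IAO basis) and IAO charges are ours, at B3LYP-D3(BJ)/def2-SVP on the geometries of the data set of Grambow, Pattanaik and Green, as is any energy named at that level. The saddle point and the energies at B97-D3/def2-mSVP are that set's own: electronic energies in the gas phase, each side as the set optimised it. The set checked that the motion of the imaginary mode fits the bonds that change, and it reports no path followed down from the saddle point.

Now the geometry, bond by bond. The breaking bond shows a C8-H8 distance of 1.10 Å in the reactant, and the optimised saddle point has a C8-H8 distance of 1.39 Å at the transition state. The forecast of 1.55 Å for C8-H8 was 0.16 Å too long. For the forming bond the saddle point has an N7-H8 distance of 1.20 Å, set against an N7-H8 distance of 1.03 Å in the product. On this length, the blind forecast of 1.14 Å for N7-H8 at the transition state was 0.06 Å too short, which counts as a hit.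

The bond orders say how far each bond has changed: N7-H8 has made 61% of its change in bond order, and C8-H8 has made 64% of its change in bond order. On average the two forming and breaking bonds stand at 62% of their change in bond order. As to the look of the transition state: the blind forecast that the transition state would be late holds: the saddle point is late.

The energies remain. The step comes with a reaction energy of 51.4 kcal/mol. The way back has a reverse barrier of 22.4 kcal/mol above the product. In the forward direction the calculation finds a 73.7 kcal/mol barrier above the reactant. The blind forecast of 87.0 kcal/mol for the barrier was 13.3 kcal/mol too high.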